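How high is the barrier for this step? Here is the drawing, start to end: `[Pd+:2]<-1([CH2:5][CH2:3]c2c(Cl)sc(C(CSc3ncc(C(OCC)=O)c(n3)N)=O)c2)<-[P:1](c2ccccc2)(CCC[P:4]1(c1ccccc1)c1ccccc1)c1ccccc1>>[PdH+:2]<-1<-2(<-[P:1](c3ccccc3)(c3ccccc3)CCC[P:4]2(c2ccccc2)c2ccccc2)<-[CH2:5]=[CH:3]1c1cc(C(CSc2ncc(C(OCC)=O)c(n2)N)=O)sc1Cl`. The step is the loss of a beta hydrogen from a cationic palladium alkyl to the metal. Reading the metal first, I find Pd2 carrying the alkyl through C5 and a chelate through P1 and P4. At the start Pd2 bears bis(diphenylphosphino)propane. The neural network potential OrbMol v2 yielded both geometries and energies. Now the alkyl: C5 is a methylene group, and its neighbour C3 carries H3 and a thiophene ring with a chlorine on it. Further round that ring sits a ketone, and its side chain runs through a sulfur to an aminopyrimidine ring with an ethyl ester. That whole arm keeps its bonds from start to end, and I can set it aside. The action sits at Pd2, C3, C5 and H3. As drawn, Pd2-H3 forms, and C3-H3 breaks; C3 joins Pd2 as part of the bound alkene. The system holds one positive charge in all, and no counterion was included. This is a single step of the cycle, from a complex taken as already formed.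

The drawing leaves some things open. Is H3 already in touch with the metal before the step begins? At the start H3 and C3 are held by Pd2 in an agostic contact, which the drawing does not show. Which atoms face each other across Pd2? On Pd2, C5 lies opposite P4 at the start and the former H3 opposite P1 at the end, and no rearranged form was calculated.

Now the shape at the three points. Does the top look like the start or like the finish? Follow the hydrogen first. C3-H3 is 1.18 Å at the outset and 1.66 Å at the top. Pd2-H3 is 1.60 Å at the top and 1.57 Å at the finish. How does C3 sit relative to the metal as H3 leaves it? Pd2-C3 is 2.33 Å at the outset and 2.27 Å at the top. What happens to the old alkyl bond and to the carbon pair that becomes the alkene? At the outset Pd2-C5 is 2.03 Å, at the top 2.14 Å, at the finish 2.30 Å. At the top C5-C3 is 1.41 Å; it is 1.50 Å at the outset and 1.36 Å at the finish. And do the two phosphorus atoms respond in the same way? Pd2-P1 moves from 2.24 Å at the outset to 2.32 Å at the top and to 2.36 Å at the finish. Pd2-P4 is 2.29 Å at the top, against 2.35 Å at the outset and 2.24 Å at the finish.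

On to the energies, with two notes about how they were made. OrbMol v2 approximates ωB97M-V/def2-TZVPD; a small network taught at that level on like steps corrected its electronic energies. Zero-point energy is not part of the electronic energies, and a hydrogen moves in this step. Gas-phase electronic energy is meant, measured from the first minimum. Going from the outset to the top takes an activation barrier of 3.2 kcal/mol. The path was traced from a single initial conformer. Which end of the step lies lower? End minus start is -0.1 kcal/mol, too little to call one the lower.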